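`C[CH:6]=[N+:3]=[N-:9].CCC[C:4]1=[CH:5]CCC1`

Let us start with the ring of five atoms in which the bonds change: C6, N3, N9, C4 and C5. We write the reaction on the board as drawn: `C[CH:6]=[N+:3]=[N-:9].CCC[C:4]1=[CH:5]CCC1>>CCC[C@:4]12CCC[C@H:5]1[C@H:6](C)[N:3]=[N:9]2`. As drawn, from left to right, this step is a 1,3-dipolar cycloaddition of a diazo compound to an alkene.

We read the left side slowly. In the diazo compound, C6 carries a methyl group and one hydrogen and is doubly bonded to N3, the central nitrogen with the formal positive charge. N9 is the terminal nitrogen, with the formal negative charge. In the alkene, C4 and C5 share the double bond inside a ring of five carbons. C4 also carries a propyl chain, and C5 carries one hydrogen.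

Now we read the right side. Two bonds form, C6-C5 and N9-C4. Each one joins an end of the chain of three atoms C6, N3, N9 to one end of the double bond. N3 stands between the two ends and gets no new bond. C4-C5 drops to a single bond, and C6-N3 drops to a single bond. As drawn, N3 and N9 are doubly bonded on both sides. The new ring of five shares C4 and C5 with the old carbon ring, so the drawn molecule on the right has two fused rings. C4 keeps its propyl chain, and C6 keeps its methyl group and its hydrogen.

We fix our conventions before any number goes on the board. Here the level is B3LYP-D3(BJ)/def2-SVP in the gas phase, energies are told in electronic energy and a barrier is measured from the complex of the two partners, save where something else is named. Bond orders are Wiberg bond orders in the IAO basis.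

We look at the two pairs of atoms that are to be joined, C6 with C5 and N9 with C4. 2% into the stretch of the path in which the bonds change, the electronic energy at B3LYP-D3(BJ)/def2-SVP in the gas phase stands at 8.8 kcal/mol above the complex of the two partners; C6-C5 is 2.65 Å long (bond order 0.06), N9-C4 is 2.62 Å long (0.05).

Where does the transition state lie? The transition state lies at 34% of the stretch of the path in which the bonds change.

How high does it stand? The calculation puts the climb at a barrier of 16.7 kcal/mol at B3LYP-D3(BJ)/def2-SVP in the gas phase, in electronic energy, above the complex of the two partners. Beside it stands a barrier of 18.8 kcal/mol at ωB97M-V/def2-TZVP//B3LYP-D3(BJ)/def2-SVP in the gas phase, in electronic energy, above the complex of the two partners.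

How far have the two forming bonds come at the transition state? At the transition state the two forming bonds stand, on average, at 30% of their change in bond order; under 40% counts as early and over 60% as late, so it is early; the per cent of the stretch measures something else, the place on the way. Along the path the bonds change in one stage.

We turn to C6 and C5 once more, with N9 and C4 beside them. 48% into the stretch of the path in which the bonds change, the electronic energy at B3LYP-D3(BJ)/def2-SVP in the gas phase stands at 13.5 kcal/mol above the complex of the two partners; C6-C5 is 2.09 Å long (bond order 0.55), N9-C4 is 2.19 Å long (0.44).

At 48% of that stretch the path is not yet at its end: the energy there lies 45.1 kcal/mol above the minimum at the product end of the path. The step comes with a -31.6 kcal/mol reaction energy at B3LYP-D3(BJ)/def2-SVP in the gas phase, in electronic energy, between the minima at the two ends of the path. On the same geometries the more reliable ωB97M-V/def2-TZVP gives this step a reaction energy of -39.7 kcal/mol.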